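`C/[N:5]=[N+:3](\C)[N-:9]C(=O)C(F)F.C[C:6]#[CH:4]>>C[N:5]1[N:3](C)[N:9](C(=O)C(F)F)[CH:4]=[C:6]1C`

`C/[N:5]=[N+:3](\C)[N-:9]C(=O)C(F)F.Cl[C:6]#[CH:4]>>C[N:5]1[N:3](C)[N:9](C(=O)C(F)F)[CH:4]=[C:6]1Cl`

As drawn, from left to right, either reaction is a 1,3-dipolar cycloaddition of an azimine to an alkyne.

Both the methyl member and the chloro member start from one and the same azimine, a chain of three nitrogen atoms. N5 carries a methyl group and is drawn double-bonded to N3; N3 carries another methyl group and the formal positive charge; N9 carries the formal negative charge and a difluoroacetyl group, bonded through its carbonyl carbon. The partner in each member is a terminal alkyne, with hydrogen on C4 and a triple bond C6-C4. In both members two bonds form, N5-C6 and N9-C4, and the azimine and the alkyne join into one ring of five atoms: N5, N3, N9, C4 and C6. N5-N3 drops to a single bond, C6-C4 drops to a double bond, and no bond is drawn as breaking. The one group that is changed sits on C6, an atom of the new N5-C6 bond: a methyl group in the methyl member, a chlorine atom in the chloro member. Each product is a ring without formal charges, with methyl groups on N5 and N3, the difluoroacetyl group on N9, hydrogen on C4 and the changed group on C6.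

One set of geometries, from B3LYP-D3(BJ)/def2-SVP, serves both levels; the kind of energy and the medium stay the same throughout: electronic energy, in the gas phase; either member's barrier starts from the separated molecules; which barrier is the lower is said only for gaps over 1.0 kcal/mol.

At B3LYP-D3(BJ)/def2-SVP the calculation gives 7.6 kcal/mol for the methyl member and 5.6 kcal/mol for the chloro member; the chloro member's is the lower by 2.0 kcal/mol.

For the methyl member the barrier at B3LYP-D3(BJ)/def2-TZVP is 13.3 kcal/mol, for the chloro member it is 11.5 kcal/mol; the chloro member's is the lower by 1.8 kcal/mol.

Between B3LYP-D3(BJ)/def2-SVP and B3LYP-D3(BJ)/def2-TZVP the two barriers move by +5.7 kcal/mol (the methyl member) and +5.9 kcal/mol (the chloro member): the gap (the chloro member's barrier less the methyl member's) goes from -2.0 kcal/mol to -1.8 kcal/mol and so moves by 0.2 kcal/mol.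

Over 532 counted pairs, made of 359 reactions of this class, by size, the median move is 5.1 kcal/mol for a barrier and 0.6 kcal/mol for a gap, and eight gaps of ten move by 1.4 kcal/mol or less; among the 355 pairs with a called gap at B3LYP-D3(BJ)/def2-SVP the order is the same at B3LYP-D3(BJ)/def2-TZVP for 311, the other way round for none and too close to call for 44; this pair is one of those counted.

Turning to a further pair of the class, carry the gap over from B3LYP-D3(BJ)/def2-SVP to B3LYP-D3(BJ)/def2-TZVP unchanged and allow 1.4 kcal/mol, which covers eight cases of ten; a barrier by itself moves by 5.1 kcal/mol in the median, at least twice as far as a gap (0.6 kcal/mol); these numbers are on the change of level alone, not on how true either level is.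

Here the gap moves by 0.2 kcal/mol and so lies within the 1.4 kcal/mol that eight of ten keep; and the order stands: the lower barrier is the chloro member's at B3LYP-D3(BJ)/def2-SVP and at B3LYP-D3(BJ)/def2-TZVP.

How often such an estimate holds was counted on some computed cases of the class; for further cases it may hold less often.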